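`[RhH:4]<-1(<-[P](C2CCCCC2)(C2CCCCC2)C2CCCCC2)(<-[CH2:3]=[CH:2]1CSc1nn2c(nc(C)cc2NN)n1)(<-[C-:5]#[O+])<-[C-]#[O+]`

Start with what stays the same on both sides of the step: the fused ring pair with its methyl and hydrazinyl groups, the sulfur link running out to the methylene on C2, and every ligand on Rh4 other than the alkene and H4. Here is the whole step, an alkene hydride complex of rhodium going over to a rhodium alkyl: `[RhH:4]<-1(<-[P](C2CCCCC2)(C2CCCCC2)C2CCCCC2)(<-[CH2:3]=[CH:2]1CSc1nn2c(nc(C)cc2NN)n1)(<-[C-:5]#[O+])<-[C-]#[O+]>>[Rh:4](<-[C-:5]#[O+])(<-[P](C1CCCCC1)(C1CCCCC1)C1CCCCC1)(<-[C-]#[O+])[C@@H:2](CSc1nn2c(nc(cc2NN)C)n1)[CH3:3]`. In the starting complex Rh4 bears tricyclohexylphosphine and two carbon monoxide ligands. H4 and the side-on alkene of C2 and C3 complete the set around the metal. The step is a hydride shift from rhodium to the end carbon of a bound alkene. In the drawing C3-H4 forms while Rh4-H4 and Rh4-C3 break, which leaves C2 on the metal and turns C3 into a methyl group carrying H4. A neural network potential named OrbMol v2 yielded both energies and geometries. At the start the alkene lies across the line from Rh4 to H4, so its turn is part of the climb.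

The forecaster saw the kind of step, the drawing and a short note on the start, and no number. It read the start as a crowded rhodium hydride and reckoned that C3 first had to swing toward H4, with some loss of back-donation from the metal, though it kept the insertion saddle as the top of the climb. It took the carbonyl ligands as draining the metal and loosening the hydride, while the large, strongly donating phosphine stood to gain from the loss of crowding. Putting the substituted carbon C2 on rhodium beside that phosphine, with the sulfur arm adding strain, led it to push its barrier up a little over a linear insertion, and it treated the remote fused rings as bystanders apart from weak dispersion contacts. It judged the step mildly downhill, as a carbon-hydrogen bond and a metal-alkyl bond replaced the hydride and the alkene hold, with the strained branched alkyl and an electron-poor product holding the gain back. For the saddle it pictured a compact, fairly early arrangement, with Rh4-H4 stretched only a little and C3-H4 still long, the hydrogen staying near the metal.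

Now the calculation, energies first and distances after. One arrangement of the ligands was computed. OrbMol v2 approximates ωB97M-V/def2-TZVPD; a small network trained at that level on similar steps corrected the electronic energies. The electronic energies include no zero-point energy, while a hydrogen moves in this step. Barriers start from the first minimum, in gas-phase electronic energy. The climb comes to an activation barrier of 17.1 kcal/mol. The path started from a single initial conformer. The step ends 2.3 kcal/mol below its start. That leaves a barrier of 19.4 kcal/mol for the way back. On the barrier the forecaster offered 12.5 kcal/mol, which is 4.6 kcal/mol too low. On end minus start the forecaster offered -6.0 kcal/mol, which is 3.7 kcal/mol too low.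

Follow H4 next, from the metal over to carbon. At the start Rh4-H4 is 1.56 Å, at the transition state 1.62 Å. The guess for Rh4-H4 at the transition state, 1.64 Å, came out 0.02 Å too long. C3-H4 moves from 1.56 Å at the saddle to 1.09 Å at the end. The guess for C3-H4 at the transition state, 1.72 Å, proved 0.16 Å too long. Then the atoms around it. At the transition state Rh4-C3 measures 2.29 Å, and at the transition state Rh4-C2 stands at 2.23 Å. At the saddle point the angle Rh4-H4-C3 comes to 92°. C2-C3 is 1.39 Å at the start, 1.41 Å in the transition state and 1.53 Å at the end. Last comes the carbonyl carbon C5 on the metal. Rh4-C5 passes from 1.92 Å through 1.95 Å at the transition state to 1.87 Å. The other steps of the cycle were not computed.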